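The forecaster could see the drawn structures, the list of bonds that change, and the method that was going to be applied; it saw nothing of what the calculation gave. The starting material is `[H]/[N:1]=[C:5](/N)[C:6](N)=[C:9](C)C`, an open chain that runs from the imine nitrogen N1 through C5 and C6 to C9, the carbon with the two methyl groups. The product is `C[C:9]1(C)[C:6]2(N)[NH:1][C:5]12N`, in which two three-membered rings share the C5-C6 edge. To get there, C5-C9 forms and C6-N1 forms. The double bond C6-C9 drops to a single bond, and C5-N1 drops to a single bond as well. No bond is cut.

The forecaster reasoned that the amino groups and the imine stabilise the flat chain by delocalisation, and that this stabilisation would have to be given up on twisting. It expected the small fused cage to be costly to build and the reaction to run well up in energy. The forecaster concluded that the barrier should stand above what ordinary ring closures ask for. The forecaster inferred that a saddle point on such a climb should look like the product, that is, late, with both new bonds already fairly short. It expected the two distances to be close to each other, with the carbon-carbon contact somewhat more developed.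

Geometry comes before energy. The reacting atoms N1, C5, C6 and C9 form a ring of four atoms at the saddle point, and the optimised structure there has C5-C9 measuring 1.72 Å at the transition state. The forecast of 2.00 Å for C5-C9 was 0.28 Å too long. At the nitrogen end of the same structure one finds C6-N1 measuring 2.27 Å. On that contact, the forecast of 2.10 Å for C6-N1 was 0.17 Å too short. The two distances lie further apart than the forecaster expected.

How far has each bond come? A convention is needed here: by bond order is meant the Wiberg bond order in the IAO basis, by charge the IAO charge, at B3LYP-D3(BJ)/def2-SVP. In these terms C5-C9 has covered 75% of the way to its product bond order at the transition state, while C6-N1 has covered 37% of the way to its product bond order. The average is the next thing to ask for: on average the two forming bonds stand at 56% of their change in bond order. As to where the saddle point sits on the path, the blind forecast that the transition state would be late does not hold: the transition state is central.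

Now the energies, with their convention: unless something else is named, an energy here is an electronic energy at ωB97M-V/def2-TZVP on geometries from B3LYP-D3(BJ)/def2-SVP in the gas phase, and a barrier is counted from the minimum at the reactant end of the path. The product end lies at a reaction energy in electronic energy between the minima at the two ends of the path at ωB97M-V/def2-TZVP//B3LYP-D3(BJ)/def2-SVP in the gas phase that comes to 55.1 kcal/mol. For the climb itself the calculation finds an 86.1 kcal/mol barrier in electronic energy above the minimum at the reactant end of the path at ωB97M-V/def2-TZVP//B3LYP-D3(BJ)/def2-SVP in the gas phase. The blind forecast of 58.0 kcal/mol for the barrier in electronic energy above the minimum at the reactant end of the path at ωB97M-V/def2-TZVP//B3LYP-D3(BJ)/def2-SVP in the gas phase was 28.1 kcal/mol too low.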